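What is the barrier of this step, and how does its number depend on the starting point of the count, the level of theory and the medium?

In the nitrone `CC(=O)/[CH:4]=[N+:5](/C)[O-:9]`, C4 bears an acetyl group and is double-bonded to N5, which carries a methyl group and O9. In the alkene `C/[CH:3]=[CH:6]\OC(F)(F)F`, C3 bears a methyl group and C6 a trifluoromethoxy group, and the two groups stand cis. The product is `CC(=O)[C@@H:4]1[N:5](C)[O:9][C@@H:6](OC(F)(F)F)[C@H:3]1C`. As drawn, from left to right, this step is a 1,3-dipolar cycloaddition of a nitrone to an alkene. C4-C3 and O9-C6 form, and C4-N5 and C3-C6 each drop to a single bond. The product's ring has five atoms: C4, N5, O9, C6 and C3.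

From the structures one would expect the acetyl group to make the nitrone more electrophilic and to bring the barrier down. The forecaster reasoned that the three fluorines would weaken the ether oxygen as a donor. It thought that the alkene would then be only a modest nucleophile. The methyl group on C3 should add a cost at the new C4-C3 bond. The forecaster reasoned that two new single bonds in place of the double bonds would release energy. It thought that lost conjugation of the acetyl group and the cis substituents would trim that gain.

For what follows, unless the sentence names something else, read every energy as electronic energy at ωB97M-V/def2-TZVP on geometries from B3LYP-D3(BJ)/def2-SVP in the gas phase and every barrier as measured from the separated molecules. This step's numbers are for its endo transition state. The saddle point stands at a barrier of 15.0 kcal/mol at ωB97M-V/def2-TZVP//B3LYP-D3(BJ)/def2-SVP in the gas phase, in electronic energy, above the separated molecules. The blind forecast of 15.0 kcal/mol for the barrier in electronic energy above the separated molecules at ωB97M-V/def2-TZVP//B3LYP-D3(BJ)/def2-SVP in the gas phase is exactly the calculated value and counts as a hit.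

A second starting point is the complex that the two partners form at the reactant end of the path. The same saddle point has a barrier of 22.1 kcal/mol at ωB97M-V/def2-TZVP//B3LYP-D3(BJ)/def2-SVP in the gas phase, in electronic energy, above the complex of the two partners. The distance between the two zeros can also be read at the level of the geometries.

Counted from the complex of the two partners the barrier in electronic energy at B3LYP-D3(BJ)/def2-SVP in the gas phase is 9.9 kcal/mol higher than counted from the separated molecules. One caution: in a basis of this size each partner borrows the other's basis functions once the two are close, which lowers the complex and the transition state by a few kcal/mol against the separated molecules (basis-set superposition).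

Now the geometries stay and the level of theory changes. On the geometries optimised at B3LYP-D3(BJ)/def2-SVP, the saddle point's and those of the minima on both sides, the barrier in electronic energy above the separated molecules in the gas phase comes to 9.9 kcal/mol at B3LYP-D3(BJ)/def2-SVP, 19.8 kcal/mol at B3LYP/6-31G(d), 14.6 kcal/mol at PBE0-D3(BJ)/def2-TZVP, 15.2 kcal/mol at ωB97X-D/6-311+G(d,p) and 15.0 kcal/mol at ωB97M-V/def2-TZVP. Set against the level of the geometries, from B3LYP-D3(BJ)/def2-SVP to B3LYP/6-31G(d)//B3LYP-D3(BJ)/def2-SVP the barrier, counted from the separated molecules, rises by 9.9 kcal/mol; both barriers are in electronic energy in the gas phase. Next, from B3LYP-D3(BJ)/def2-SVP to PBE0-D3(BJ)/def2-TZVP//B3LYP-D3(BJ)/def2-SVP the barrier, counted from the separated molecules, rises by 4.7 kcal/mol; both barriers are in electronic energy in the gas phase, and from B3LYP-D3(BJ)/def2-SVP to ωB97X-D/6-311+G(d,p)//B3LYP-D3(BJ)/def2-SVP the barrier, counted from the separated molecules, rises by 5.3 kcal/mol; both barriers are in electronic energy in the gas phase.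

The medium comes last. For acetonitrile, at B3LYP-D3(BJ)/def2-SVP, in electronic energy, a conductor-like polarizable continuum model of acetonitrile in place of the gas phase raises the barrier, counted from the separated molecules, by 2.7 kcal/mol, and at B3LYP-D3(BJ)/def2-SVP, in electronic energy, the SMD (solvation model based on density) continuum model of acetonitrile in place of the gas phase raises the barrier, counted from the separated molecules, by 2.5 kcal/mol. For toluene, at B3LYP-D3(BJ)/def2-SVP, in electronic energy, a conductor-like polarizable continuum model of toluene in place of the gas phase raises the barrier, counted from the separated molecules, by 1.5 kcal/mol, and at B3LYP-D3(BJ)/def2-SVP, in electronic energy, the SMD (solvation model based on density) continuum model of toluene in place of the gas phase raises the barrier, counted from the separated molecules, by 2.1 kcal/mol.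

What remains is where the step leads. The step shows a -39.3 kcal/mol reaction energy at ωB97M-V/def2-TZVP//B3LYP-D3(BJ)/def2-SVP in the gas phase, in electronic energy, between the separate, relaxed molecules of the two sides. The blind forecast of -24.0 kcal/mol for the reaction energy in electronic energy between the separate, relaxed molecules of the two sides at ωB97M-V/def2-TZVP//B3LYP-D3(BJ)/def2-SVP in the gas phase lies 15.3 kcal/mol over the calculated value. The path shows a -32.0 kcal/mol reaction energy at ωB97M-V/def2-TZVP//B3LYP-D3(BJ)/def2-SVP in the gas phase, in electronic energy, between the minima at the two ends of the path. It also shows a -23.8 kcal/mol reaction energy at B3LYP-D3(BJ)/def2-SVP in the gas phase, in electronic energy, between the minima at the two ends of the path.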